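In `C/[N+:2]([O-:7])=[CH:1]/C#N.CCN(C)[C:3]#[N:9]>>CCN(C)[C:3]1=[N:9][C@H:1](C#N)[N:2](C)[O:7]1`, the bonds to be made are C1-N9 and O7-C3, and no bond has to break. As drawn, from left to right, this step is a 1,3-dipolar cycloaddition of a nitrone to a nitrile. The nitrone `C/[N+:2]([O-:7])=[CH:1]/C#N` carries its reacting atoms in a chain of three: C1, N2 and O7. C1 is a carbon with one hydrogen and a cyano group, joined by a double bond to N2. N2 bears a methyl group and a formal positive charge. O7 is a terminal oxygen, singly bonded to N2, and bears the matching formal negative charge. The chain thus has a carbon end and an oxygen end, and these two atoms take up the new bonds. The nitrile `CCN(C)[C:3]#[N:9]` offers its carbon-nitrogen triple bond, which joins C3 to N9. C3 bears an amino nitrogen that carries one ethyl and one methyl group, and N9 is bonded to C3 alone. This amino nitrogen lies outside the reacting atoms, as does the cyano group on C1, whose triple bond is drawn unchanged on both sides. The two molecules join end to end as drawn: C1 of the nitrone bonds to N9 of the nitrile, and O7 bonds to C3. In the same step, C1-N2 drops to a single bond and N9-C3 drops to a double bond. The product `CCN(C)[C:3]1=[N:9][C@H:1](C#N)[N:2](C)[O:7]1` holds a new ring with C3, N9, C1, N2 and O7 in that sequence, and O7 closes it back to C3. C3 now bears O7, the amino nitrogen and a double bond to N9. C1 is a stereocentre with its hydrogen, its cyano group, N9 and N2, and the formal charges of the nitrone are gone. B3LYP-D3(BJ)/def2-SVP, gas phase, for energies, geometries and harmonic frequencies alike; in this class two molecules meet at the saddle point, and both barriers count from the separated molecules. Added here is the change in zero-point energy, the energy that a molecule's vibrations keep even at absolute zero. The barrier goes from 9.7 kcal/mol in electronic energy to 11.0 kcal/mol with zero-point energy: by +1.3 kcal/mol. Four in five of 49 counted reactions of the class show a correction from +1.1 kcal/mol to +1.7 kcal/mol, median +1.5 kcal/mol. Among these reactions a correction of +1.5 kcal/mol brought the electronic barrier to the one with zero-point energy, within a margin of 0.4 kcal/mol, in at least four cases in five. Here: 11.2 kcal/mol by the sum, 11.0 kcal/mol by the calculation: 0.2 kcal/mol apart, inside the margin.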